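`c1(-c2[cH:6][c:1]([C:7]([NH:4][c:5]3n4cc(ccc4nc3-c3ccccc3)C(C)(C)O)=[O:3])c(cc2C(F)(F)F)F)ncccn1`
`c1c[cH:10][c:8]([C:11](=[O:14])[NH:13][c:12]2n(nc(c2Cc2cc(cc(Cl)c2)Cl)CC)CCO)cn1`

A benzene ring and O3 sit on C7, while H4 and C5, a carbon of an imidazole ring fused to a pyridine ring, sit on N4 in `c1(-c2[cH:6][c:1]([C:7]([NH:4][c:5]3n4cc(ccc4nc3-c3ccccc3)C(C)(C)O)=[O:3])c(cc2C(F)(F)F)F)ncccn1`, compound P. A pyridine ring and O14 sit on C11, while H13 and C12, a carbon of a pyrazole ring, sit on N13 in `c1c[cH:10][c:8]([C:11](=[O:14])[NH:13][c:12]2n(nc(c2Cc2cc(cc(Cl)c2)Cl)CC)CCO)cn1`, compound Q. Each shows a turn around the carbon-nitrogen bond of an N-aryl amide. I note what is alike: each moving bond joins a carbonyl carbon to a nitrogen that holds a hydrogen and an aromatic carbon. Behind structures and energies stands OrbMol v2, a neural network potential. Now I look for what differs at the moving part. In compound P, a fluorine sits on the ring carbon beside C1, and a phenyl ring sits on the ring carbon beside C5. In compound Q, C8 has a hydrogen-bearing ring carbon on each side, and C10 is one of them. C12 stands between a ring nitrogen with a hydroxyethyl chain and a ring carbon with a benzyl group that has chlorine on its ring. Away from the axis, the benzene ring of compound P also holds a pyrimidine ring and a trifluoromethyl group. The pyrazole ring of compound Q also holds an ethyl group. These molecules differ in more than the groups beside the axis. I walk through compound P now, and I begin with the swap. H4 and C5 of compound P trade places: H4 is on the side of O3 in the first minimum, C5 in the second minimum. I put angles on that swap. The dihedral angle O3-C7-N4-H4 of compound P goes from about 5° in the first minimum to 78° at the saddle and to about 180° in the second minimum. The torsion O3-C7-N4-C5 of compound P moves from about 170° through -61° at the saddle point to about -5°. Then I picture the saddle point. At the transition state H4 and C5 of compound P straddle the carbonyl plane and lean toward O3. I check the bonds next. C7-N4 of compound P is 1.38 Å in the first minimum, 1.44 Å at the saddle and 1.37 Å in the second minimum. C7-O3 of compound P moves from 1.21 Å through 1.20 Å at the saddle to 1.21 Å. In the first minimum C7-C1 of compound P is 1.50 Å, at the transition state 1.49 Å, in the second minimum 1.51 Å. I look at the nitrogen itself. The angle sum at N4 of compound P reads about 345° in the transition state, against 358° in the first minimum and 360° in the second minimum. The neighbours join in. C5-N4 of compound P turns as well on the way, and a turn about C7-C1 of compound P comes with the motion. In the first minimum the tilt about C7-C1, counted from flat, of compound P is about 50°, at the saddle point about 55°, in the second minimum about 10°. I move on to compound Q and follow the same steps. The side of O14 of compound Q is held by C12 in the first minimum and by H13 in the second minimum. The dihedral angle O14-C11-N13-H13 of compound Q moves from about 170° through 60° in the transition state to about 0°. The torsion angle O14-C11-N13-C12 of compound Q reads -60° in the transition structure, against about 0° in the first minimum and about 165° in the second minimum. At the transition state both groups on N13 of compound Q lean toward O14, one on each face of the carbonyl plane. My eye goes back to the axis. In the first minimum C11-N13 of compound Q is 1.38 Å, at the saddle point 1.46 Å, in the second minimum 1.38 Å. C11-C8 of compound Q is 1.50 Å in the first minimum, 1.48 Å at the transition state and 1.50 Å in the second minimum. The total of the bond angles around N13 of compound Q goes from 359° in the first minimum to about 330° at the transition state and to 359° in the second minimum. I track the attached rings too. The group joined through C12-N13 of compound Q turns as well, and the group joined through C11-C8 of compound Q turns as well. The tilt about C11-C8, counted from flat, of compound Q reads about 15° at the saddle, against about 30° in the first minimum and about 30° in the second minimum. It is time for the energies. The scale is gas-phase electronic energy, from the first minimum. I write down a climb of 18.4 kcal/mol to the saddle point for compound P and a barrier of 13.3 kcal/mol for compound Q. One starting conformer of each molecule was followed. I turn to the end points. The end of compound P lies 2.5 kcal/mol above the start. My notes also hold 15.9 kcal/mol for the reverse step of compound P. The end of compound Q lies at 0.2 kcal/mol against the start, which counts as level. OrbMol v2 aims to copy ωB97M-V with def2-TZVPD. I mark the limits of this work. Each molecule has one computed transition state here, and more may exist. Last, I set the barriers side by side. From compound Q to compound P the barrier goes up by 5.1 kcal/mol.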